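The ring to keep in mind: at the saddle point of `CO[c:3]1[cH:7][cH:1]o[cH:8]1.Clc1cccc(C[CH:9]=[O:2])c1>>CO[C:3]1=[CH:7][C@H:1]2O[C@@H:8]1[O:2][C@H:9]2Cc1cccc(Cl)c1` the reacting atoms form a ring of six atoms, running C1, C7, C3, C8, O2, C9 and back to C1, and that saddle point is endo.

Reading the drawing: the left-hand molecule is a five-membered ring with one oxygen in it, and it carries a methoxy group on C3. C1 and C8 are the two ring carbons bonded to that oxygen. The partner is an aldehyde whose C9 also carries a methylene leading to a benzene ring with a chlorine on it. Two bonds form: C1-C9 and C8-O2. C9-O2 drops to a single bond. In the five-membered ring, C1-C7 and C3-C8 drop to single bonds, and C7-C3 rises to a double bond. The ring oxygen stays bonded to C1 and C8, so in the product it bridges those two carbons. There C9 carries O2, C1, the methylene and its hydrogen, while C8 carries the ring oxygen, O2, C3 and its hydrogen. The step drawn here, read from left to right, is a hetero-Diels-Alder reaction of a diene with a heterodienophile.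

The saddle point and the minima on both sides were optimised at B3LYP-D3(BJ)/def2-SVP; every other level here is a single point on those geometries. What is open? How high is this barrier at the level of the geometry, and how far does the number differ at each of the other levels? What does the reaction energy come to at each of them?

Convention for these notes: the setting, unless another is named: electronic energy, B3LYP-D3(BJ)/def2-SVP, the gas phase, with a barrier measured from the separated molecules.

Shifts go down on the page ahead of the barriers themselves. For the level that differs in basis set alone, going from B3LYP-D3(BJ)/def2-SVP to B3LYP-D3(BJ)/6-31G(d)//B3LYP-D3(BJ)/def2-SVP, in electronic energy in the gas phase, moves the barrier, counted from the separated molecules, by 0.7 kcal/mol: the two values count as about the same. For the level that differs in functional alone, going from B3LYP-D3(BJ)/def2-SVP to PBE0-D3(BJ)/def2-SVP//B3LYP-D3(BJ)/def2-SVP, in electronic energy in the gas phase, lowers the barrier, counted from the separated molecules, by 3.1 kcal/mol. For the level that differs in both functional and basis set, going from B3LYP-D3(BJ)/def2-SVP to M06-2X/def2-TZVP//B3LYP-D3(BJ)/def2-SVP, in electronic energy in the gas phase, raises the barrier, counted from the separated molecules, by 6.6 kcal/mol.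

Now the barriers, in the same order of levels. The starting number is a barrier of 17.4 kcal/mol above the separated molecules, in electronic energy at B3LYP-D3(BJ)/def2-SVP in the gas phase. Next in line is a barrier of 16.7 kcal/mol above the separated molecules, in electronic energy at B3LYP-D3(BJ)/6-31G(d)//B3LYP-D3(BJ)/def2-SVP in the gas phase. After it comes a barrier of 14.3 kcal/mol above the separated molecules, in electronic energy at PBE0-D3(BJ)/def2-SVP//B3LYP-D3(BJ)/def2-SVP in the gas phase. Last of the four is a barrier of 24.0 kcal/mol above the separated molecules, in electronic energy at M06-2X/def2-TZVP//B3LYP-D3(BJ)/def2-SVP in the gas phase.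

Now the reaction energies, with `COc1ccoc1` and `O=CCc1cccc(Cl)c1` on one side and `COC1=C[C@H]2O[C@@H]1O[C@H]2Cc1cccc(Cl)c1` on the other, again in the same order of levels. The starting entry is a reaction energy of -0.5 kcal/mol between the separate, relaxed molecules of the two sides, in electronic energy at B3LYP-D3(BJ)/def2-SVP in the gas phase. Then comes a reaction energy of -2.7 kcal/mol between the separate, relaxed molecules of the two sides, in electronic energy at B3LYP-D3(BJ)/6-31G(d)//B3LYP-D3(BJ)/def2-SVP in the gas phase. Next stands a reaction energy of -8.5 kcal/mol between the separate, relaxed molecules of the two sides, in electronic energy at PBE0-D3(BJ)/def2-SVP//B3LYP-D3(BJ)/def2-SVP in the gas phase. The final entry is a reaction energy of -2.5 kcal/mol between the separate, relaxed molecules of the two sides, in electronic energy at M06-2X/def2-TZVP//B3LYP-D3(BJ)/def2-SVP in the gas phase.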